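I start with the drawing: `CC[C:9](C)=[C:5]=O.O=[C:8]=[CH:4]C(F)(F)F>>CC[C@:9]1(C)[C:5](=O)[C@@H:4](C(F)(F)F)[C:8]1=O`. C9 carries an ethyl group and a methyl group, and it is double-bonded to C5, which holds an oxygen. C4 carries one hydrogen and the trifluoromethyl group, and it is double-bonded to C8, which also holds an oxygen. On the right side, C9-C8 and C5-C4 form. C9-C5 drops to a single bond, and so does C4-C8. The product is a four-membered ring with its two carbonyl groups across from each other.

The step drawn here, read from left to right, is a [2+2] cycloaddition of two ketenes to a cyclobutane-1,3-dione.

The forecaster reasoned that the two alkyl groups would make C9 nucleophilic. It reasoned that the trifluoromethyl group would make C8 a strong electrophile. It thought that this match of polarity should bring the barrier below what two unsubstituted ketenes would need. The forecaster judged that the substitution at C9 should work against this. It also thought that the twisting of the two cumulenes should oppose the match. The forecaster reasoned that trading cumulene double bonds for ring single bonds and ordinary ketone carbonyls should release energy, and that the ring and the quaternary center should take some of it back.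

I need energies now. The level is ωB97M-V/def2-TZVP//B3LYP-D3(BJ)/def2-SVP in the gas phase and the energies are given in electronic energy, unless something else is named; a barrier is counted from the separated molecules. I take the saddle point and write down a barrier in electronic energy above the separated molecules at ωB97M-V/def2-TZVP//B3LYP-D3(BJ)/def2-SVP in the gas phase that comes to 11.8 kcal/mol. The blind forecast of 24.0 kcal/mol for the barrier in electronic energy above the separated molecules at ωB97M-V/def2-TZVP//B3LYP-D3(BJ)/def2-SVP in the gas phase was 12.2 kcal/mol too high.

I settle the two ends of the step next. Between them the calculation has a reaction energy in electronic energy between the separate, relaxed molecules of the two sides at ωB97M-V/def2-TZVP//B3LYP-D3(BJ)/def2-SVP in the gas phase that comes to -29.6 kcal/mol. The blind forecast of -26.0 kcal/mol for the reaction energy in electronic energy between the separate, relaxed molecules of the two sides at ωB97M-V/def2-TZVP//B3LYP-D3(BJ)/def2-SVP in the gas phase was 3.6 kcal/mol too high.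

Now I go back to the barrier and change the kind of energy, one term at a time. Zero-point energy is the vibrational energy that a molecule keeps even at absolute zero. Including it, I get a barrier in electronic energy with zero-point energy above the separated molecules at ωB97M-V/def2-TZVP//B3LYP-D3(BJ)/def2-SVP in the gas phase that comes to 13.3 kcal/mol. Enthalpy comes next, with a barrier in enthalpy above the separated molecules at ωB97M-V/def2-TZVP//B3LYP-D3(BJ)/def2-SVP in the gas phase that comes to 12.7 kcal/mol. Free energy is the next term, and here I write down a barrier in free energy (harmonic, 1 atm) above the separated molecules at ωB97M-V/def2-TZVP//B3LYP-D3(BJ)/def2-SVP in the gas phase that comes to 26.4 kcal/mol. For the low modes I note a barrier in free energy (low modes after Grimme, 1 atm) above the separated molecules at ωB97M-V/def2-TZVP//B3LYP-D3(BJ)/def2-SVP in the gas phase that comes to 27.1 kcal/mol.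

The standard state is my last choice of this sort. I record a barrier in free energy (harmonic, 1 M) above the separated molecules at ωB97M-V/def2-TZVP//B3LYP-D3(BJ)/def2-SVP in the gas phase that comes to 24.5 kcal/mol. Beside it I put a barrier in free energy (low modes after Grimme, 1 M) above the separated molecules at ωB97M-V/def2-TZVP//B3LYP-D3(BJ)/def2-SVP in the gas phase that comes to 25.2 kcal/mol.

One question remains: where does the count begin? I now move the zero. From that point I have a barrier in electronic energy above the complex of the two partners at ωB97M-V/def2-TZVP//B3LYP-D3(BJ)/def2-SVP in the gas phase that comes to 16.0 kcal/mol. I finish with the same zero and a barrier in free energy (harmonic, 1 atm) above the complex of the two partners at ωB97M-V/def2-TZVP//B3LYP-D3(BJ)/def2-SVP in the gas phase that comes to 19.9 kcal/mol.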